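I start with the drawn ring: six atoms, one of them oxygen, and one double bond. Here is the E-alkene starting structure with its labels: `C[Si](C)(C)C[C@H:4]1[CH:6]=[CH:8][CH2:2][O:3][C:5]1=O`. The ring runs C4, C6, C8, C2, O3, C5 and back to C4. C4 is the stereocentre. It carries one hydrogen and a trimethylsilylmethyl group. Its ring neighbours are C5, the carbonyl carbon, and C6, one end of the double bond. C2 is a methylene between C8 and O3. So the silicon group sits right beside both the carbonyl and the double bond.

Now the bonds. C4-C5 breaks. C2-O3 breaks. C4-C6 rises to a double bond, and so does C8-C2. O3-C5 rises to a double bond too, and C6-C8 drops to a single bond. C5 and O3 leave as carbon dioxide, and the four remaining chain carbons become a diene: `C[Si](C)(C)C[C@H:4]1[CH:6]=[CH:8][CH2:2][O:3][C:5]1=O>>C[Si](C)(C)C/[CH:4]=[CH:6]/[CH:8]=[CH2:2].O=[C:5]=[O:3]`.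

Both paths change the same bonds. The fork lies in the geometry of the new C4-C6 double bond. The E-alkene path starts from `C[Si](C)(C)C[C@H:4]1[CH:6]=[CH:8][CH2:2][O:3][C:5]1=O` and ends in `[CH2:2]=[CH:8]/[CH:6]=[CH:4]/C[Si](C)(C)C`. The Z-alkene path starts from `C[Si](C)(C)C[C@@H:4]1[CH:6]=[CH:8][CH2:2][O:3][C:5]1=O`, drawn with the opposite configuration at C4, and ends in `C=C/C=C\C[Si](C)(C)C`. The two starting structures are mirror images, and either enantiomer can take either path.

The forecaster reasoned that the orientation of the silicon group at C4 would fix the alkene geometry. It reasoned that a pseudoequatorial group would lead to the E-alkene and a pseudoaxial group to the Z-alkene. The forecaster thought that the pseudoaxial group would be pushed toward the departing carbon dioxide. It argued that the pseudoequatorial group would point away from the ring and the leaving fragment. On the Z-alkene path the group should also press on the inner hydrogen on C2. The forecaster expected that the E-alkene path would have the lower barrier. It also guessed a size for that gap from the pseudoaxial placement and the cis geometry of the forming diene.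

Unless something else is named, an energy here is an electronic energy at ωB97M-V/def2-TZVP on geometries from B3LYP-D3(BJ)/def2-SVP in the gas phase, and a barrier is counted from the reactant at its lowest located minimum. The blind forecast that the E-alkene path would have the lower barrier holds: the barrier in electronic energy above the reactant at its lowest located minimum at ωB97M-V/def2-TZVP//B3LYP-D3(BJ)/def2-SVP in the gas phase on the E-alkene path, 43.3 kcal/mol, is lower than that on the Z-alkene path, 49.6 kcal/mol. As to the size of the gap, the blind forecast of 3.0 kcal/mol for the gap by which the E-alkene path would lie below the other, both barriers taken in electronic energy above the reactant at its lowest located minimum at ωB97M-V/def2-TZVP//B3LYP-D3(BJ)/def2-SVP in the gas phase, came out 3.3 kcal/mol too small.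

I fix the gap itself now. The barrier in electronic energy above the reactant at its lowest located minimum at ωB97M-V/def2-TZVP//B3LYP-D3(BJ)/def2-SVP in the gas phase of the Z-alkene path lies 6.3 kcal/mol above that of the E-alkene path. The E-alkene path is favoured over the Z-alkene path, of the paths computed.

What sets the two transition states apart? I check the two breaking bonds on each path in turn. By bond order is meant the Wiberg bond order in the IAO basis, by charge the IAO charge, at B3LYP-D3(BJ)/def2-SVP. I take the E-alkene path. At the E-alkene transition state, C4-C5 is less advanced than C2-O3. The Z-alkene path gets the same check. At the Z-alkene transition state, C4-C5 is less advanced than C2-O3.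

Where on the path do these saddle points stand? The transition state is central in both paths. I set the two side by side, atom by atom. The two paths are about the same in the share of its change in bond order that C4-C5 has made, the share of its change in bond order that C2-O3 has made, the charge on C4, the charge on C2, the charge on O3 and the charge on C5, all at the transition state.

Now the products. Each path ends in a diene and carbon dioxide. The reaction energy in electronic energy between the separate, relaxed molecules of the two sides at ωB97M-V/def2-TZVP//B3LYP-D3(BJ)/def2-SVP in the gas phase on the E-alkene path, -1.6 kcal/mol, and that on the Z-alkene path, -1.0 kcal/mol, are about the same.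

One last pair of barriers remains, on the geometries' own method. The barrier in electronic energy above the reactant at its lowest located minimum at B3LYP-D3(BJ)/def2-SVP in the gas phase on the Z-alkene path, 44.3 kcal/mol, is higher than that on the E-alkene path, 38.6 kcal/mol.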